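`[CH2:6]=[N+:1]=[N-:4].C1COC([C:5]#[N:8])O1`

Start with what is drawn around the reacting atoms. Every member of this series pairs a cyano group, with C5 triple-bonded to N8, with the three-atom chain `[CH2:6]=[N+:1]=[N-:4]`. In that chain the methylene carbon C6 is double-bonded to N1, and N1 is double-bonded to N4, with a formal plus charge on N1 and a formal minus charge on N4. The chain carries nothing beyond the two hydrogens on C6, and it is the same partner in all four cases. What varies is the group on C5, the carbon that the methylene end attacks.

Drawn out for the 1,3-dioxolan-2-yl member, the reaction is `[CH2:6]=[N+:1]=[N-:4].C1COC([C:5]#[N:8])O1>>C1COC([C:5]2=[N:8][N:4]=[N:1][CH2:6]2)O1`. Two bonds form, C6-C5 and N4-N8, and the ring that closes holds C5, N8, N4, N1 and C6. C6-N1 drops to a single bond. C5-N8, drawn triple on the left, is drawn double on the right. The other three partners are `COC[C:5]#[N:8]`, `[N:8]#[C:5]c1cc(F)cc(F)c1` and `[N:8]#[C:5]C(F)(F)F`, and they react at the same atoms. At the transition state of each member the reacting atoms form a ring of five atoms. The product from the trifluoromethyl member, for instance, is `FC(F)(F)[C:5]1=[N:8][N:4]=[N:1][CH2:6]1`: three nitrogens in a row, N8, N4 and N1, with the varied group still on C5, and C5 lying between C6 and N8.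

Now look at the atom attached to C5, which lies outside the new ring. In the 1,3-dioxolan-2-yl member it is a carbon with two oxygens on it, and those oxygens belong to a five-membered ring of their own. The methoxymethyl member has a methylene carbon there, bearing one oxygen, and that oxygen carries a methyl group. The trifluoromethyl member has a carbon with three fluorines. Sorted by what is drawn, these three members put a saturated carbon on C5, with oxygen or fluorine bonded straight to it. The 3,5-difluorophenyl member puts a carbon of a six-membered phenyl ring on C5, and its two fluorines sit two ring bonds away from that carbon.

All of this sits one bond from a reacting atom, and the reacting atoms themselves are the same every time. What does the change of group do to the climb? Does fluorine on the attached carbon give a different climb from oxygen there, and where does the phenyl ring come in?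

The setting, unless another is named: electronic energy, ωB97M-V/def2-TZVP//B3LYP-D3(BJ)/def2-SVP, the gas phase, with a barrier measured from the separated molecules. The calculation lines the four members up in rising order of the barrier in electronic energy above the separated molecules at ωB97M-V/def2-TZVP//B3LYP-D3(BJ)/def2-SVP in the gas phase: the trifluoromethyl member, 10.4 kcal/mol; the 1,3-dioxolan-2-yl member, 16.6 kcal/mol; the methoxymethyl member, 18.0 kcal/mol; the 3,5-difluorophenyl member, 20.3 kcal/mol. The spread across the series is a range of 9.9 kcal/mol between the lowest and the highest value of the barrier in electronic energy above the separated molecules at ωB97M-V/def2-TZVP//B3LYP-D3(BJ)/def2-SVP in the gas phase in the series.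

Which other quantity changes from member to member along with the climb? Take the energy of the whole reaction, from the separate molecules to the closed ring. The four products stand in rising order of the reaction energy in electronic energy between the separate, relaxed molecules of the two sides at ωB97M-V/def2-TZVP//B3LYP-D3(BJ)/def2-SVP in the gas phase: the trifluoromethyl member, -22.9 kcal/mol; the 1,3-dioxolan-2-yl member, -17.7 kcal/mol, and the 3,5-difluorophenyl member, -17.6 kcal/mol, and the methoxymethyl member, -17.0 kcal/mol, about the same.

Next, how far have the new bonds come at the top of the climb? Bond orders are Wiberg bond orders in the IAO basis, at B3LYP-D3(BJ)/def2-SVP. Across the series, the transition state is early in all four members. For the pair of new bonds, the two forming bonds have made 31% of their change in bond order on average at the transition state of the trifluoromethyl member, and the two forming bonds have made 33% of their change in bond order on average at the transition state of the 1,3-dioxolan-2-yl member. Then the two forming bonds have made 34% of their change in bond order on average at the transition state of the methoxymethyl member, and the two forming bonds have made 33% of their change in bond order on average at the transition state of the 3,5-difluorophenyl member.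

Does the split between C6-C5 and N4-N8 shift from one group to another? Taking the fluorinated carbon group, C6-C5 has made 41% of its change in bond order at the transition state of the trifluoromethyl member, and N4-N8 has made 21% of its change in bond order. With two oxygens on the attached carbon, C6-C5 has made 43% of its change in bond order at the transition state of the 1,3-dioxolan-2-yl member, and N4-N8 has made 23% of its change in bond order. With one oxygen there, C6-C5 has made 43% of its change in bond order at the transition state of the methoxymethyl member, and N4-N8 has made 24% of its change in bond order. The phenyl ring gives the remaining pair: C6-C5 has made 42% of its change in bond order at the transition state of the 3,5-difluorophenyl member, and N4-N8 has made 24% of its change in bond order.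

One question remains: how evenly do the two bonds change across the four groups? The calculation assigns a synchronicity of 0.68 at the transition state of the trifluoromethyl member and a synchronicity of 0.70 at the transition state of the 1,3-dioxolan-2-yl member, and alongside these stand a synchronicity of 0.72 at the transition state of the methoxymethyl member and a synchronicity of 0.72 at the transition state of the 3,5-difluorophenyl member.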